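The question is which bonds change in `C=CC[N:4]=[N+:3]=[N-:2].FC(F)(F)[C:8]#[CH:1]>>C=CC[n:4]1[n:3][n:2][cH:1][c:8]1C(F)(F)F`, and how far the barrier of this step differs from one setting of the calculation to the next.

N4 is the azide nitrogen that carries the allyl group, bonded through the methylene end of that group. The carbon-carbon double bond of the allyl group appears unchanged in the product, so it takes no part in this step. N3 is the central nitrogen of the azide chain and bears a formal positive charge as drawn. N2 is the terminal nitrogen, with a formal negative charge and no substituent. On the alkyne, C8 carries the trifluoromethyl group and C1 carries a hydrogen. The two ends of the azide chain are different, and so are the two alkyne carbons, so two pairings can be drawn. The reaction as drawn joins the nitrogen that bears the allyl group to the carbon that bears the trifluoromethyl group: N4-C8 forms, and N2-C1 forms in the same step. These are the two new bonds, both between nitrogen and carbon. Nothing leaves, and every atom of the two reactants is found in the product.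

The product is a triazole, and its ring as drawn has five atoms: three nitrogens and two carbons. Going round it, N4 is bonded to N3, N3 to N2, N2 to C1, C1 to C8 and C8 back to N4. The allyl group on N4 and the trifluoromethyl group on C8 therefore stand on neighbouring ring atoms, while the hydrogen stays on C1. The formal charges of the azide chain are gone from the drawn product, and C8-C1, a triple bond in the alkyne, is now a ring bond. What remains to settle is the height of the barrier on the way to this ring.

Energies are electronic, at B3LYP-D3(BJ)/def2-SVP; the barrier is counted from the complex of the two partners; each number in a solvent rests on single points at the gas-phase geometries and is set against the gas phase; 0.5 kcal/mol or less counts as about the same.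

The calculation gives this step a barrier of 14.9 kcal/mol in the gas phase.

Acetonitrile raises the barrier by 0.9 kcal/mol in the conductor-like model and raises it by 0.6 kcal/mol in SMD.

Toluene raises the barrier by 0.6 kcal/mol in the conductor-like model and raises it by 0.1 kcal/mol in SMD: the second counts as about the same as in the gas phase.

Between the two solvents in the conductor-like model the barrier differs by 0.3 kcal/mol, which counts as about the same.

Charges are IAO charges.

The labelled atoms are N4, N3 and N2 of the azide chain, with the allyl group on N4, and C8 and C1 of the alkyne, with the trifluoromethyl group on C8; at them N4-C8 and N2-C1 form, and the bond order of N3-N2 and of C8-C1 goes down.

Signs aside, the labelled atoms bear 0.23 e less charge at the transition state than at the reactant end of the path.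

Take 100 steps computed alike whose labelled atoms bear over 0.10 e less charge, signs aside, at the transition state: acetonitrile in the conductor-like model lowers the barrier in 31 of them, leaves it about the same in 36 and raises it in 33; this step is among the 33 with the higher barrier; in SMD acetonitrile raises this step's barrier.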